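Which bonds change in `CO[C:10]([CH-:9][N+:7]#[C:1]C)=[C:8](C)[CH3:6]>>CO/[C:10](=[CH:9]/[N:7]=[CH:1]/C)[C:8](C)=[CH2:6]`, and what is to be allowed for on the barrier of a next step of its class? The bond H6-C1 has to be made and the bond H6-C6 has to be broken. As drawn, from left to right, this step is a [1,6] shift of hydrogen from a methyl group, cis to the dipole on the far carbon of the vinyl group, to the nitrile carbon of a C-vinyl nitrile ylide, giving a 2-azatriene. The reactant is an open chain with two formal charges: C9 bears one hydrogen and the negative charge, and N7, bonded to C9, bears the positive charge. N7 is triple-bonded to C1, and C1 carries a methyl group. C9 is also bonded to C10, which carries a methoxy group and is double-bonded to C8. C8 carries two methyl groups; C6 is the carbon of one of them, with H6 among its three hydrogens. C6 and C1 are the two ends of the six-atom chain C6, C8, C10, C9, N7, C1. In the product, which has no formal charges, C1 bears the former H6 beside its methyl group and is double-bonded to N7. C6-C8 rises to a double bond, making C6 a methylene end; C8-C10 drops to a single bond; C10-C9 rises to a double bond. Electronic energies in the gas phase, barriers from the reactant at its lowest located minimum; both levels on geometries from B3LYP-D3(BJ)/def2-SVP. This step's barrier reads 13.3 kcal/mol at B3LYP-D3(BJ)/def2-SVP and 15.0 kcal/mol at B3LYP-D3(BJ)/def2-TZVP, a move by +1.7 kcal/mol. In its class the 166 steps computed alike have a median move of +1.4 kcal/mol; eight of ten of those steps lie between +1.1 kcal/mol and +1.7 kcal/mol: this step lies at the upper edge of that span. The B3LYP-D3(BJ)/def2-TZVP barrier of a next step computed alike is estimated from its B3LYP-D3(BJ)/def2-SVP barrier by adding the class's median, and 0.3 kcal/mol is the allowance: in the class itself that held for eight of ten or more of the steps. Left as they are, this step's two barriers are 1.7 kcal/mol apart; after the median is added the sum, 14.7 kcal/mol, stands 0.3 kcal/mol away, within the allowance. The 166 steps counted include this step.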